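An aldehyde group sits on the inner carbon of a vinyl group in one molecule, and an amino group and a methyl group sit on the inner carbon of a methylene-ended double bond in the other: `C=[CH:5][CH:9]=O.C[C:6](N)=[CH2:7]>>C=[CH:5][CH2:7][C@@:6](C)(N)[CH:9]=O`.

In this step two carbon-carbon bonds form, a carbon-carbon bond breaks and a carbon-carbon double bond becomes a single bond; the steps of its class, steps that start from two molecules, taken from a public data set and computed anew, all share this pattern of bonds between the same elements. For the class it counts which bonds change and which of them share an atom, nothing else in the molecules; no member has more than 10 non-hydrogen atoms.

The molecule with the aldehyde group is acrolein. Its aldehyde carbon C9 bears one hydrogen and a double bond to oxygen, and C5 bears one hydrogen and a double bond to the terminal methylene group. The molecule with the amino group is an enamine. Its C6 bears that amino group and the methyl group, and C7 is the methylene end of its double bond, with two hydrogens. The single bond C5-C9 breaks, parting the aldehyde carbon from the vinyl carbon. C6-C9 forms between the aldehyde carbon and the carbon that bears the amino group. C5-C7 forms between the vinyl carbon and the methylene end of the enamine. C6-C7 drops to a single bond. At the transition state, C5, C9, C6 and C7 form a ring of four atoms. New in the product are a stereocentre at C6, which now bears the aldehyde, amino and methyl groups and C7, and a methylene link at C7, which now bears the vinyl group.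

One level throughout, B3LYP-D3(BJ)/def2-SVP, gas phase, geometries and harmonic frequencies included; in this class two molecules meet at the saddle point; each barrier is taken from the separated molecules. Zero-point energy is what a molecule's vibrations keep at absolute zero; a barrier takes in its change from starting point to saddle point. This step's barrier: 66.5 kcal/mol in electronic energy, 67.2 kcal/mol with zero-point energy; the correction is +0.7 kcal/mol. Among 186 steps of this class the correction runs from +0.1 kcal/mol to +1.5 kcal/mol in four cases of five, with +0.9 kcal/mol as its median; the step told here lies inside that range. A margin of 0.8 kcal/mol around the electronic barrier plus 0.9 kcal/mol took in at least four in five of these steps: keep it for a further step. Applied here the rule yields 67.4 kcal/mol, the calculation 67.2 kcal/mol; that leaves 0.2 kcal/mol, which is inside the margin.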